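Student: Can you walk me along this reaction, from the ring to the open chain? `N#Cc1ccc([C@H:9]2[CH:2]=[CH:7][CH2:3][S@:8](=O)[O:4]2)cc1>>N#Cc1ccc(/[CH:9]=[CH:2]\[CH:7]=[CH2:3])cc1.O=[S:8]=[O:4]`

Tutor: Start with the ring in which the bonds change. Go round it from C9, which carries the cyanophenyl group and is bonded to O4 and C2. C2 is doubly bonded to C7, C7 is bonded to C3, C3 to S8, S8 to O4, and O4 back to C9: a six-membered ring. S8 also bears a second oxygen through a drawn double bond. Two bonds tie the sulfur and O4 to the carbons: C3-S8 and C9-O4.

As drawn, from left to right, this step is a retro-hetero-Diels-Alder loss of sulfur dioxide from a sultine to a diene.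

As drawn, C3-S8 breaks and C9-O4 breaks, which gives sulfur dioxide, `O=[S:8]=[O:4]`, and the diene `[CH2:3]=[CH:7]/[CH:2]=[CH:9]\c1ccc(C#N)cc1`. Across the same atoms the double bonds move round: C7-C2 drops to a single bond, C3-C7 rises to a double bond, C2-C9 rises to a double bond, and O4-S8 rises to a double bond. In the diene, C9, C2, C7 and C3 make a chain of four carbons, with the cyanophenyl group on C9 and a methylene end at C3. O4 stays on S8, as does the other oxygen. The calculation's transition state has these reacting atoms in a ring of six atoms, endo in shape.

For the energies, the level is B3LYP-D3(BJ)/def2-SVP in the gas phase and the energies are given in electronic energy, unless something else is named; a barrier is counted from the minimum at the reactant end of the path. Throughout, the bond orders are of Wiberg's kind, in the IAO basis.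

To follow the path, look at C3-S8 and C9-O4. At 1% of the stretch of the path in which the bonds change the electronic energy at B3LYP-D3(BJ)/def2-SVP in the gas phase is 4.5 kcal/mol above the minimum at the reactant end of the path, with C3-S8 at 1.88 Å (bond order 0.80), C9-O4 at 1.46 Å (0.89). The path has a single stage.

Where does the transition state lie? The transition state comes at 47% of the stretch of the path in which the bonds change. The two breaking bonds have made 56% of their change in bond order at the transition state, on average: by that measure (under 40% early, over 60% late) it is central; where it lies on the way, in per cent of the stretch, is another measure.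

How high is the barrier? The computed climb comes to a barrier of 20.5 kcal/mol in electronic energy above the minimum at the reactant end of the path at B3LYP-D3(BJ)/def2-SVP in the gas phase. Beside it stands a barrier of 26.3 kcal/mol in electronic energy above the minimum at the reactant end of the path at ωB97M-V/def2-TZVP//B3LYP-D3(BJ)/def2-SVP in the gas phase.

Beyond the transition state, look again at C3-S8 and C9-O4. At 51% of the stretch of the path in which the bonds change the electronic energy at B3LYP-D3(BJ)/def2-SVP in the gas phase is 20.4 kcal/mol above the minimum at the reactant end of the path, with C3-S8 at 2.26 Å (bond order 0.40), C9-O4 at 2.05 Å (0.32). At 51% of that stretch the path is not yet at its end: the energy there lies 12.7 kcal/mol above the minimum at the product end of the path. For the whole step the calculation gives a reaction energy of 7.7 kcal/mol in electronic energy between the minima at the two ends of the path at B3LYP-D3(BJ)/def2-SVP in the gas phase.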